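Let us begin at the one position that varies: the group hanging on the methylene next to the alkyne. Seven groups are tried there: oxazol-2-yl, 3-furyl, (methoxycarbonyl)methyl, ethoxycarbonyl, 2-pyridyl, 1,3-dioxolan-2-yl and methoxycarbonyloxy. The other partner stays the same throughout, the azide `CCN=[N+]=[N-]`.

Let us put one member on the board as drawn: `CC[N:1]=[N+:7]=[N-:6].c1coc(C[C:4]#[CH:2])n1>>CC[n:1]1[n:7][n:6][c:4](Cc2ncco2)[cH:2]1`. We read the labels off this drawing, and they mean the same in all seven members. N1 bears the ethyl group, N7 is the central nitrogen and N6 the terminal one. C2 is the alkyne carbon that bears hydrogen, and C4 is the alkyne carbon that bears the methylene. Two bonds form, N1-C2 and N6-C4. In the product `CC[n:1]1[cH:2][c:4](Cc2ncco2)[n:6][n:7]1`, the atoms N1, N7, N6, C4 and C2 make up a ring of five atoms, with the ethyl group still on N1 and the methylene still on C4.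

Where, then, does the varied group sit? In every member the methylene stands between it and C4, and none of its atoms is among the reacting atoms. As drawn, the groups fall into three sets. Four are rings joined to the methylene through a ring carbon: oxazol-2-yl, 3-furyl, 2-pyridyl and 1,3-dioxolan-2-yl. Two carry an ester: in ethoxycarbonyl the carbonyl carbon is bonded to the methylene directly, and in (methoxycarbonyl)methyl a second methylene stands in between. Methoxycarbonyloxy stands alone, the one group joined to the methylene through oxygen.

That leaves us with open questions. How far have the new bonds come at the saddle point? How high is each barrier? And which other quantity changes from member to member along with it?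

We take the bonds to begin with, and a word on our measure comes along: charges are IAO charges and bond orders are Wiberg bond orders in the IAO basis, at B3LYP-D3(BJ)/def2-SVP. On the member we have drawn, N1-C2 has made 22% of its change in bond order at the transition state of the oxazol-2-yl member, and N6-C4 has made 21% of its change in bond order. Put as a verdict on those two bonds, N1-C2 and N6-C4 are about equally far along at the transition state of the oxazol-2-yl member. Over the whole set, the transition state is early in all seven members.

Now we turn to energies, and here the level is ωB97M-V/def2-TZVP//B3LYP-D3(BJ)/def2-SVP in the gas phase, energies are told in electronic energy and a barrier is measured from the separated molecules, save where something else is named. Our candidate quantity is the energy change from the separated molecules to the triazole ring, so we write it down group by group. We start with the ring joined through the carbon between oxygen and nitrogen, where the calculation has a reaction energy for the oxazol-2-yl member of -78.1 kcal/mol in electronic energy between the separate, relaxed molecules of the two sides at ωB97M-V/def2-TZVP//B3LYP-D3(BJ)/def2-SVP in the gas phase. Beside it goes a reaction energy for the 3-furyl member of -76.8 kcal/mol in electronic energy between the separate, relaxed molecules of the two sides at ωB97M-V/def2-TZVP//B3LYP-D3(BJ)/def2-SVP in the gas phase. The ester with the second methylene brings a reaction energy for the (methoxycarbonyl)methyl member of -76.9 kcal/mol in electronic energy between the separate, relaxed molecules of the two sides at ωB97M-V/def2-TZVP//B3LYP-D3(BJ)/def2-SVP in the gas phase. With the carbonyl carbon on the methylene itself, we write a reaction energy for the ethoxycarbonyl member of -78.3 kcal/mol in electronic energy between the separate, relaxed molecules of the two sides at ωB97M-V/def2-TZVP//B3LYP-D3(BJ)/def2-SVP in the gas phase. The six-membered ring with one nitrogen gives a reaction energy for the 2-pyridyl member of -75.8 kcal/mol in electronic energy between the separate, relaxed molecules of the two sides at ωB97M-V/def2-TZVP//B3LYP-D3(BJ)/def2-SVP in the gas phase. The saturated ring with two oxygens gives a reaction energy for the 1,3-dioxolan-2-yl member of -76.7 kcal/mol in electronic energy between the separate, relaxed molecules of the two sides at ωB97M-V/def2-TZVP//B3LYP-D3(BJ)/def2-SVP in the gas phase. The group joined through oxygen comes out with a reaction energy for the methoxycarbonyloxy member of -79.7 kcal/mol in electronic energy between the separate, relaxed molecules of the two sides at ωB97M-V/def2-TZVP//B3LYP-D3(BJ)/def2-SVP in the gas phase.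

Can we draw a line through these seven? Across the series the barrier in electronic energy above the separated molecules at ωB97M-V/def2-TZVP//B3LYP-D3(BJ)/def2-SVP in the gas phase goes up as the reaction energy in electronic energy between the separate, relaxed molecules of the two sides at ωB97M-V/def2-TZVP//B3LYP-D3(BJ)/def2-SVP in the gas phase goes up. A line through the 7 members gives the barrier in electronic energy above the separated molecules at ωB97M-V/def2-TZVP//B3LYP-D3(BJ)/def2-SVP in the gas phase a slope of 0.7 kcal/mol per kcal/mol against the reaction energy in electronic energy between the separate, relaxed molecules of the two sides at ωB97M-V/def2-TZVP//B3LYP-D3(BJ)/def2-SVP in the gas phase, with r squared 0.84 and a scatter of 0.4 kcal/mol.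

One test of a line is to cover a member with a hand and ask where the other six place it. We cover the methoxycarbonyloxy member. A line against the reaction energy in electronic energy between the separate, relaxed molecules of the two sides at ωB97M-V/def2-TZVP//B3LYP-D3(BJ)/def2-SVP in the gas phase that was fitted without the methoxycarbonyloxy member puts the barrier in electronic energy above the separated molecules at ωB97M-V/def2-TZVP//B3LYP-D3(BJ)/def2-SVP in the gas phase of that member at 18.4 kcal/mol, which came out 1.4 kcal/mol too high.

Now we uncover the barriers themselves and set neighbours side by side. We start with two of the rings: the barrier in electronic energy above the separated molecules at ωB97M-V/def2-TZVP//B3LYP-D3(BJ)/def2-SVP in the gas phase for the oxazol-2-yl member, 18.9 kcal/mol, and that for the 3-furyl member, 19.4 kcal/mol, are about the same. The two esters make the next pair: the barrier in electronic energy above the separated molecules at ωB97M-V/def2-TZVP//B3LYP-D3(BJ)/def2-SVP in the gas phase for the (methoxycarbonyl)methyl member, 19.4 kcal/mol, and that for the ethoxycarbonyl member, 19.2 kcal/mol, are about the same. Then come the two remaining rings: the barrier in electronic energy above the separated molecules at ωB97M-V/def2-TZVP//B3LYP-D3(BJ)/def2-SVP in the gas phase for the 2-pyridyl member, 20.1 kcal/mol, and that for the 1,3-dioxolan-2-yl member, 20.0 kcal/mol, are about the same. The member we covered has its own entry: the lowest barrier in electronic energy above the separated molecules at ωB97M-V/def2-TZVP//B3LYP-D3(BJ)/def2-SVP in the gas phase in the series is 17.0 kcal/mol, for the methoxycarbonyloxy member. Across the board we then have a range of 3.1 kcal/mol between the lowest and the highest value of the barrier in electronic energy above the separated molecules at ωB97M-V/def2-TZVP//B3LYP-D3(BJ)/def2-SVP in the gas phase in the series.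

Does a lower reaction energy go with a lower barrier in each pair of members here?

Among the seven members, in every pair that differs in both, save the close pair of oxazol-2-yl and ethoxycarbonyl, the lower barrier in electronic energy above the separated molecules at ωB97M-V/def2-TZVP//B3LYP-D3(BJ)/def2-SVP in the gas phase goes with the lower reaction energy between the separate, relaxed molecules of the two sides.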